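On seeing the two structures, the forecaster thought of a single ring closure in which the azide adds across the carbon-carbon double bond of the enal. It reasoned that both new bonds would be made in one event.

What do the drawn structures themselves require? The reaction is `C[Si](C)(C)[N:1]=[N+:7]=[N-:8].O=C[CH:6]=[CH2:4]>>C[Si](C)(C)[N:1]1[N:7]=[N:8][C@H:6](C=O)[CH2:4]1`. N1 carries the trimethylsilyl group and N8 is the free end of the azide. C4 is the methylene end of the alkene and C6 bears the formyl group. N1-C4 forms and N8-C6 forms, and the product is a ring of five atoms. For the naming, partner A is `C[Si](C)(C)[N:1]=[N+:7]=[N-:8]`, which bears N1, N7 and N8, and partner B is `[CH2:4]=[CH:6]C=O`, which bears C4 and C6.

Which of the two new bonds would be the shorter one at the saddle point? The forecaster reasoned that electron density should pass from the azide into the alkene. It thought that the empty orbital of the enal would have its largest lobe on C4, so that the bond to C4 should be the more developed. The forecaster pictured N1 as enriched by the silyl group. To the forecaster C6 was the less electrophilic carbon, so N8-C6 was expected to be the longer contact.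

How high would the climb be? The forecaster argued that bending the azide out of its linear form should set the cost. It expected the formyl group, the silyl group and the attraction between the two molecules to bring that cost down.

Where on the way would the saddle point lie? The forecaster judged that both contacts would still be longer than finished bonds, while ring closure would already be in progress. It concluded that the point should be neither near the start nor near the end.

Now to the computed geometry, which has the formyl group s-cis to the reacting carbon-carbon double bond, with the reacting atoms in a ring of five. The optimised saddle point has an N1-C4 distance of 1.95 Å at the transition state. For this contact, the forecast of 2.15 Å for N1-C4 is 0.20 Å longer than the calculated value. At the end of the path the same pair of atoms shows an N1-C4 distance of 1.47 Å at the product end of the path.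

The other contact comes next. The same structure shows an N8-C6 distance of 2.27 Å at the transition state. The forecast of 2.35 Å for N8-C6 is 0.08 Å longer than the calculated value and counts as a hit. In the finished ring the calculation finds an N8-C6 distance of 1.50 Å at the product end of the path.

The orbitals of the two molecules speak to the direction of electron flow: the gap from the HOMO of partner A to the LUMO of partner B at B3LYP-D3(BJ)/def2-SVP, 5.0 eV, is smaller than the gap from the HOMO of partner B to the LUMO of partner A at B3LYP-D3(BJ)/def2-SVP, 7.1 eV. A word on terms is needed here: by bond order is meant the Wiberg bond order in the IAO basis, by charge the IAO charge, at B3LYP-D3(BJ)/def2-SVP. In the charges, partner A has given up 0.09 e of charge at the transition state.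

The energy is the next question, and its convention must be fixed: unless something else is named, an energy here is an electronic energy at B3LYP-D3(BJ)/def2-TZVP on geometries from B3LYP-D3(BJ)/def2-SVP in the gas phase, and a barrier is counted from the separated molecules. Reaching the saddle point costs a barrier of 16.6 kcal/mol in electronic energy above the separated molecules at B3LYP-D3(BJ)/def2-TZVP//B3LYP-D3(BJ)/def2-SVP in the gas phase. On the height of this climb, the blind forecast of 16.0 kcal/mol for the barrier in electronic energy above the separated molecules at B3LYP-D3(BJ)/def2-TZVP//B3LYP-D3(BJ)/def2-SVP in the gas phase lies 0.6 kcal/mol under the calculated value and counts as a hit. The whole step comes with a -11.5 kcal/mol reaction energy in electronic energy between the separate, relaxed molecules of the two sides at B3LYP-D3(BJ)/def2-TZVP//B3LYP-D3(BJ)/def2-SVP in the gas phase.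

How far have the bonds come at the saddle point? By the bond orders, N1-C4 has made 49% of its change in bond order at the transition state, and N8-C6 has made 31% of its change in bond order. On average the two forming bonds stand at 40% of their change in bond order. Regarding the place of the saddle point on the way, the blind forecast that the transition state would be central holds: the saddle point is central. With the geometries unchanged, a better level, ωB97M-V/def2-TZVP, gives this step a reaction energy of -21.2 kcal/mol.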